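What can be said before a single number exists? A forecaster working blind had the drawn structures, the bonds that change and the level of the calculation in front of it; it had no energy, no distance and no bond order. The step is `C[C:8](C)(/[CH:4]=[CH:5]/c1ccc(Br)cc1)[S:6][C:2]#[N:9]>>C[C:8](C)=[CH:4][C@H:5](c1ccc(Br)cc1)[N:9]=[C:2]=[S:6]`. The step drawn here, read from left to right, is a [3,3]-sigmatropic rearrangement of an allylic cyanate or thiocyanate to an isocyanate or isothiocyanate.

The drawing can be read by anyone. S6 is bonded to C8, a tertiary carbon with two methyl groups, and the chain runs on from C8 through C4 to C5, which bears the bromophenyl ring. On the other side S6 is joined to C2, and C2 is joined to N9 by a triple bond. N9-C5 forms and S6-C8 breaks, and the reacting atoms form a ring of six atoms at the transition state. C4-C5 drops to a single bond and C8-C4 rises to a double bond. C2-S6 rises to a double bond and N9-C2 drops to a double bond. What has to be known is how high the barrier is, how long the two changing bonds are at the transition state, and where that state stands on the path.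

The forecaster reasoned that the bond from sulfur to the tertiary C8 would be weak. It reasoned that cleavage would yield a trisubstituted alkene. The forecaster expected the benzylic position at C5 to stabilize developing charge. The forecaster concluded that the barrier should sit below that of an unsubstituted allyl thiocyanate. The forecaster assumed that a heavy and polarizable sulfur at one end would make the array loose. It expected the tertiary centre to let S6-C8 stretch. It thought that N9 would have to close onto a benzylic carbon reluctant to pyramidalize early. The forecaster judged that bond making and bond breaking would stand at about the same stage. It concluded that the transition state would be central.

Does anything interrupt the way from one end to the other? The path has a single stage. Before any energy can be weighed, its terms have to be fixed: unless the sentence names something else, read every energy as free energy (harmonic, 1 M) at PBE0-D3(BJ)/def2-TZVP on geometries from B3LYP-D3(BJ)/def2-SVP in the gas phase and every barrier as measured from the minimum at the reactant end of the path. How much separates the two ends? The calculation arrives at a reaction energy that comes to -5.6 kcal/mol between the minima at the two ends of the path, in free energy (harmonic, 1 M) at PBE0-D3(BJ)/def2-TZVP//B3LYP-D3(BJ)/def2-SVP in the gas phase. How high is the pass between them? The computed profile has a 17.7 kcal/mol barrier above the minimum at the reactant end of the path, in free energy (harmonic, 1 M) at PBE0-D3(BJ)/def2-TZVP//B3LYP-D3(BJ)/def2-SVP in the gas phase. The blind forecast of 23.5 kcal/mol for the barrier in free energy (harmonic, 1 M) above the minimum at the reactant end of the path at PBE0-D3(BJ)/def2-TZVP//B3LYP-D3(BJ)/def2-SVP in the gas phase lies 5.8 kcal/mol over the calculated value.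

What about the forming bond? The finished bond supplies the yardstick, with an N9-C5 distance of 1.45 Å at the product end of the path. The optimised structure then has an N9-C5 distance of 2.18 Å at the transition state. The forecast of 2.20 Å for N9-C5 is 0.02 Å longer than the calculated value and counts as a hit. And the breaking bond? It starts from an S6-C8 distance of 1.93 Å at the reactant end of the path. Next comes an S6-C8 distance of 3.01 Å at the transition state. The forecast of 2.50 Å for S6-C8 is 0.51 Å shorter than the calculated value.

How much bond remains at that point has to be known too, and it needs a measure: the charges are IAO charges and the bond orders are of Wiberg's kind, in the IAO basis, at B3LYP-D3(BJ)/def2-SVP. The two bonds in question show a bond order of 0.28 for N9-C5 at the transition state and a bond order of 0.12 for S6-C8. On the side of the cyano group stand a bond order of 1.56 for C2-S6 and a bond order of 2.36 for N9-C2. On the allyl side stand a bond order of 1.57 for C8-C4 and a bond order of 1.31 for C4-C5. Which way does the charge on sulfur go? The calculation has S6 with a charge of 0.18 e at the reactant end of the path and S6 with a charge of -0.11 e at the transition state. Beside these stand N9 with a charge of -0.24 e at the reactant end of the path and N9 with a charge of -0.35 e at the transition state.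

How far has each reacting bond come on its way? N9-C5 has covered 29% of the way to its product bond order, and S6-C8 has covered 86% of the way to its product bond order. Bond breaking thus runs ahead of bond making, against the forecaster's guess that they would stand at about the same stage. The two forming and breaking bonds have made 57% of their change in bond order on average, and the calculation adds a synchronicity of 0.50 at the transition state. As for the position of the saddle point on the path, the blind forecast that the transition state would be central holds: the transition state is central.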